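In `C1CC([C:8]([CH:4]=[CH2:5])=[N+:7]=[N-:6])C1>>C1CC([C:8]2=[CH:4][CH2:5][N:6]=[N:7]2)C1`, C8 carries a cyclobutyl ring, a vinyl group through C4 and a diazo group through N7. The step drawn here, read from left to right, is a 1,5-electrocyclisation of a vinyldiazo compound to a 3H-pyrazole.

What stands at the two atoms that meet? C5 is the methylene end of the vinyl group, bonded to C4 alone among the heavy atoms. N6 is the terminal nitrogen of the diazo group, with a formal negative charge, and its neighbour N7 bears the formal positive charge.

Which bonds change, and what is new in the product? C5-N6 forms, C4-C8 rises to a double bond, and C5-C4 and C8-N7 drop to single bonds. The product holds a new five-membered ring of three carbons and two nitrogens, free of formal charges. C5 is now a ring methylene bonded to C4 and N6.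

Gas phase, electronic energies, barriers from the reactant at its lowest located minimum; the geometries come from B3LYP-D3(BJ)/def2-SVP. At B3LYP/def2-SVP this step's barrier is 24.9 kcal/mol, at B3LYP-D3(BJ)/def2-SVP 25.0 kcal/mol: a move by +0.1 kcal/mol. Eight of ten of the 65 steps of its class computed alike show a move between -0.7 kcal/mol and -0.1 kcal/mol, with a median of -0.3 kcal/mol: this step lies over the upper end of that span. In the median the class hardly moves, by -0.3 kcal/mol: what matters is the allowance; what carries over to a next step computed alike is the barrier at B3LYP/def2-SVP plus the class's median, with an allowance of 0.4 kcal/mol, as an estimate of the barrier at B3LYP-D3(BJ)/def2-SVP: of the steps counted, eight of ten or more bear that out. For this step the sum of 24.9 kcal/mol and the median is 24.6 kcal/mol; the barrier at B3LYP-D3(BJ)/def2-SVP is 25.0 kcal/mol, 0.4 kcal/mol away, within the allowance; without the median the distance is 0.1 kcal/mol; on this step the median added makes the miss larger, not smaller; the allowance is the greater distance from the median to an end of the span, so a step past the end nearer the median may still lie within it. This step is one of the 65 steps counted.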